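On seeing `COC[C@H]1CCN(c2ncc3c(NC(=O)Nc4c[n:2]ccc4C(=O)NC(C)C)nn(C)c3n2)C1.Fc1ccc([CH2:3][Br:1])cc1>>COC[C@H]1CCN(c2ncc3c(NC(=O)Nc4c[n+:2]([CH2:3]c5ccc(F)cc5)ccc4C(=O)NC(C)C)nn(C)c3n2)C1.[Br-:1]`, the forecaster reasoned that two neutral molecules would have to become a cation and a bromide anion, and that this separation of charge would be costly with nothing around to stabilise it. As drawn, from left to right, this step is a displacement of halide from an alkyl halide by the ring nitrogen of a pyridine-type heteroarene. In the substrate, N2 is the nitrogen of the pyridine ring, and two adjacent carbons of that ring carry a urea group and an amide group. In the fluorobenzyl bromide, C3 is the methylene carbon between the fluorinated ring and Br1. Between the drawn sides, N2-C3 forms and C3-Br1 breaks, so N2 carries a positive formal charge in the product.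

The forecaster reasoned from a simple methyl case as its reference. The benzylic carbon should help, because the attached aromatic ring could delocalise charge at C3. The para fluorine should have little net effect. The amide and urea groups should make N2 somewhat less nucleophilic. The forecaster thought that the urea and amide hydrogens could fold toward the departing bromide and assist it. Some of that contact might exist before the reaction, which would offset part of the benefit. The forecaster concluded that the benzylic carbon and this partial assistance would bring the barrier below the methyl reference. For the geometry, the forecaster pictured a loose benzylic transition state. C3-Br1 should be clearly stretched beyond its reactant length, and N2-C3 should remain longer than the bond in the product.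

The numbers come from OrbMol v2, a neural network potential that learned from ωB97M-V/def2-TZVPD calculations; only one starting conformer was followed. Unless the sentence names something else, read every energy as free energy (low modes after Grimme, 1 atm) from OrbMol v2 in the gas phase and every barrier as measured from the complex of the two partners. How high is the step? The calculation finds a barrier of 32.4 kcal/mol. The blind forecast of 21.0 kcal/mol for the barrier was 11.4 kcal/mol too low.

Now the geometry and the bonding of the saddle point. Charges are GFN2-xTB charges and bond orders are Wiberg bond orders from GFN2-xTB, on the potential's geometries. The three reacting atoms define an angle N2-C3-Br1 of 163° at the transition state. Between the two partners, the substrate has given up charge at the transition state, and the fluorobenzyl bromide has taken up charge at the transition state. For the bond to bromine, the reactant side shows C3-Br1 measuring 1.97 Å at the reactant end of the path, and the saddle point shows C3-Br1 measuring 2.60 Å at the transition state. The forecast of 2.50 Å for C3-Br1 was 0.10 Å too short, which counts as a hit. The same saddle point has C3-Br1 with a bond order of 0.41. On the side of the incoming nitrogen, the optimised structure has N2-C3 with a bond order of 0.38. The product side shows N2-C3 measuring 1.49 Å at the product end of the path, and the saddle point shows N2-C3 measuring 1.93 Å at the transition state. The forecast of 2.08 Å for N2-C3 was 0.15 Å too long, which counts as a hit.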